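`[H]/N=[CH:1]\[CH:3]=O.C[CH:8](C)O`

Read the drawing for what sits at the reacting atoms: an imine carbon, C1, joined straight to an aldehyde carbon, C3, in one molecule, and the carbon of a secondary alcohol, C8, in the other: `[H]/N=[CH:1]\[CH:3]=O.C[CH:8](C)O>>C[C:8](C)(O)[CH:3]=O.N=[CH2:1]`. The class of this step gathers steps that start from two molecules, drawn from a public data set and recomputed alike, in each of which, as here, a carbon-carbon bond forms, a carbon-hydrogen bond forms, a carbon-carbon bond breaks and a carbon-hydrogen bond breaks. The sorting looks at the changing bonds and at which of them share an atom, at nothing beyond in the molecules; the members hold up to 10 non-hydrogen atoms.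

Iminoacetaldehyde is a chain of two carbons with a heteroatom double-bonded at each end. C1 carries one hydrogen and a double bond to a nitrogen that bears one hydrogen of its own. C3 carries one hydrogen and a double bond to oxygen. The C3-C1 bond is the single link between the two groups. Isopropanol has C8 in the middle, carrying two methyl groups, a hydroxyl group and H8. Neither molecule carries a formal charge and neither holds a ring. C8-H8 breaks and C3-C1 breaks, while H8-C1 forms and C8-C3 forms, all in the same step. At the saddle point C1, C3, C8 and H8 make up a ring of four atoms. The new bonds give a tertiary alcohol carrying an aldehyde: C8 now bears C3 in place of H8, and C1, now bearing the former H8 as a second hydrogen, is the carbon of methanimine.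

Counted from the separated molecules: electronic energies, gas phase, geometries from B3LYP-D3(BJ)/def2-SVP throughout. This step's barrier is 69.1 kcal/mol at B3LYP-D3(BJ)/def2-SVP and 74.0 kcal/mol at ωB97M-V/def2-TZVP: it moves by +4.9 kcal/mol. Eight of ten of the 86 steps of its class computed alike show a move between +4.0 kcal/mol and +8.3 kcal/mol, with a median of +5.7 kcal/mol: this step lies inside that span. For a next step computed alike expect the barrier at ωB97M-V/def2-TZVP within 2.6 kcal/mol of its barrier at B3LYP-D3(BJ)/def2-SVP plus the class's median: it held in eight of ten or more of these steps. 4.9 kcal/mol is this step's miss with nothing added, 0.8 kcal/mol its miss with the median added (69.1 kcal/mol gives 74.8 kcal/mol, against 74.0 kcal/mol at ωB97M-V/def2-TZVP); the second is within the allowance. The 86 steps counted include this step.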